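We begin at the board with the groups around the reacting atoms, as drawn: `c1ncc2c([n:7]1)n(cc2)[C@@H]1O[C@H](CO)[C@H](C1)O.C[CH2:8][Br:2]>>O[C@H]1C[C@@H](O[C@@H]1CO)n1c2[n+:7]([CH2:8]C)cncc2cc1.[Br-:2]`. N7 is a nitrogen of the six-membered ring, with two ring carbons as neighbours. One of those neighbours is the ring-fusion carbon that also carries the sugar-bearing nitrogen. C8 is a methylene carbon that bears a methyl group and Br2. Two bonds change: N7-C8 forms and C8-Br2 breaks. On the left we draw two neutral molecules, and on the right we draw a ring cation and a bromide anion.

The step is an SN2 attack on an alkyl halide by the ring nitrogen of a pyridine-type ring.

What should we look for before we see any numbers? The forecaster reasoned that separating charge would be costly. It pictured a late transition state. It thought the fused pyrrole ring would make N7 a fairly good nucleophile. The forecaster expected the sugar and the methyl group on C8 to add to the barrier. It reasoned that the large substrate would stabilize the developing dipole, and it expected weak attraction between the partners to lower the saddle point. The forecaster expected C8-Br2 to be stretched beyond its normal length. It expected a fairly advanced N7-C8 bond, longer than the final one. It reasoned that the ethyl group would keep N7-C8 from getting shorter.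

Now to the calculation. Two pictures give us our yardsticks: we have C8-Br2 of length 1.96 Å at the reactant end, and we have N7-C8 measuring 1.49 Å at the path's end. Between them, we write down N7-C8 at 1.96 Å and C8-Br2 at 2.57 Å at the transition state. For the forming bond, the guess of 2.05 Å for N7-C8 was 0.09 Å too long. The forecast of 2.55 Å for C8-Br2 was 0.02 Å too short.

Let us add the bond orders: the charges and the Wiberg bond orders were computed with GFN2-xTB. Beside those two lengths we write an N7-C8 bond order of 0.36 at the transition state and a C8-Br2 bond order of 0.49. Which partner gives electrons? The substrate has given up charge at the transition state, and the bromoethane has taken up charge at the transition state.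

How high is the climb?

The neural network potential OrbMol v2 supplied geometries and energies. The zero is the separate molecules, in gas-phase electronic energy, where nothing else is named. For this step the calculation shows a barrier that comes to 31.5 kcal/mol. The blind forecast of 27.0 kcal/mol for the barrier came out 4.5 kcal/mol too low. The path began from one initial conformer. The potential imitates ωB97M-V in def2-TZVPD.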